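`Brc1cc(OC)c(OC)[c:1]c1N(C[CH:6]=[CH2:7])C(=O)C1[C@H](c2cccc(F)c2)CC(=O)NC=1`

The bonds at stake are C7-C1 and C7-C6 in `Brc1cc(OC)c(OC)[c:1]c1N(C[CH:6]=[CH2:7])C(=O)C1[C@H](c2cccc(F)c2)CC(=O)NC=1>>[CH2:7]1[c:1]2c(OC)c(cc(c2N(C[CH:6]1)C(C1[C@@H](CC(=O)NC=1)c1cccc(F)c1)=O)Br)OC`. C7-C1 forms, and no bond has to be broken as drawn. C7-C6, the double bond of the allyl group, becomes a single bond. The drawing shows a six-membered ring closure by an aryl radical onto an allyl group.

In the reactant, C1 is the ring carbon that carries the unpaired electron. It stands between the carbon bearing the amide nitrogen and a carbon bearing a methoxy group. C7 is the methylene end of the allyl group, and C6 is its neighbour, joined through another methylene to that nitrogen. The bromine stands on the other neighbour of the nitrogen-bearing carbon. The nitrogen also carries a carbonyl group, which links it to a six-membered lactam ring bearing the fluorophenyl group. In the product, C1 bears C7, and the unpaired electron is drawn on C6.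

How far apart are C7 and C1 in the transition state, and how much has C7-C6 stretched there? The computed structure shows C7-C1 at 2.37 Å in the transition state and a C7-C6 distance of 1.34 Å in the transition state. For comparison, the alkene carbons show C7-C6 measuring 1.32 Å at the start of the path. The closed ring carries C7-C1 of length 1.51 Å at the product end of the path and a C7-C6 distance of 1.49 Å at the product end.

How high is the barrier to this closure, and where does the step finish in energy? For the energies, gas-phase free energy (1 atm, 298 K, low modes after Grimme) is meant, measured from the starting minimum. The geometries and energies were computed with a neural network potential named OrbMol v2. The closure has a barrier that comes to 4.6 kcal/mol. Its balance is a -38.4 kcal/mol reaction energy from start to end of the path. The path began from one starting conformer. The potential mimics ωB97M-V in def2-TZVPD.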